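The forecaster has the drawn structures, the bonds that change, the level, the medium and the question; it has no number from the calculation, neither an energy nor a length. So let us put on the board what it has. The step as drawn is `c1n(-c2[cH:1][cH:9][c:8](OCC)cn2)c2c(cc(NCc3ccc(cc3)CC)cn2)n1.[CH3:4]>>c1c(CNc2cnc3n(C4N=C[C:8](OCC)[C@@H:9]([CH:1]=4)[CH3:4])cnc3c2)ccc(c1)CC`. The change drawn is an addition of a small carbon radical to a ring carbon of a six-membered aromatic ring.

We read the structures slowly. The six-membered ring holds one nitrogen. C8 carries the ethoxy group, C9 and C1 each carry a hydrogen, and C9 sits between C8 and C1. The ring carbon next to C1 carries the fused bicyclic group through one of that group's nitrogens. The one new bond is C9-C4, which joins the carbon of the methyl radical to the ring. In the product C9 bears a hydrogen and the methyl group, C8-C9 and C9-C1 are drawn as single bonds, and the unpaired electron is drawn on C8.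

Now the forecaster's reasoning. The forecaster pictured the methyl radical as nearly neutral and unstabilized. It expected the new sigma bond to pay largely for what the ring gives up. The forecaster expected the electron-poor ring and the withdrawing azole group to lower the barrier slightly. The neighbouring ethoxy group should donate into the ring and nudge the barrier back up. The forecaster judged that these effects would largely cancel. The forecaster concluded that the ring should behave close to a simple aromatic ring, perhaps slightly easier. The forecaster expected a moderately exothermic step and an early transition state, with the forming C9-C4 bond long.

Before we write any energy on the board, a word on what they are: gas-phase electronic energy is meant, measured from the separated molecules. OrbMol v2 (a neural network potential) gave coordinates and energies.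

How high is the climb? The calculation shows a barrier of 7.6 kcal/mol. The blind guess of 7.5 kcal/mol for the barrier proved 0.1 kcal/mol too low. The path was traced from one starting conformer.

For the step as a whole, we write down a -18.3 kcal/mol reaction energy between the separate, relaxed molecules of both sides.

Now the geometry, beginning with the two ring bonds at the attacked carbon. In the reactant we have a C8-C9 length of 1.39 Å at the path's start and C9-C1 at 1.38 Å in the path's first minimum. The transition state shows a C8-C9 distance of 1.42 Å at the saddle and C9-C1 at 1.40 Å at the saddle point. The product has a C8-C9 length of 1.49 Å at the path's product end and C9-C1 at 1.49 Å in the path's last minimum.

That leaves the new bond. The product has a C9-C4 length of 1.54 Å at the path's product end. The saddle point, the picture we care about most, has C9-C4 at 2.20 Å in the transition structure. The forecast of 2.29 Å for C9-C4 lay 0.09 Å too long. The potential imitates ωB97M-V in def2-TZVPD. A correction fitted to DFT on steps of this kind raised the energy of the separated reactants by four tenths of a kcal/mol.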